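Drawn out, the reactant is `C/[C:1](N)=[N:9]/O[C:8](O)=[O:4]`. C1 carries a methyl group and an amino group and is doubly bonded to N9. N9 is joined through an oxygen atom to C8, and C8 bears a hydroxyl group and the carbonyl oxygen O4. The product is `C[C:1]1(N)[O:4][C:8]2(O)O[N:9]21`.

Which bonds must change? C8-N9 forms, and C1-O4 forms. N9 and C8 are already linked through the bridging oxygen, so the new bond between them closes a ring of three atoms. The other new bond closes a ring of four atoms, made of C1, O4, C8 and N9. The two rings share an edge. In the drawn structures C1-N9 drops to a single bond, and C8-O4 drops to a single bond.

What would one expect from these structures alone? The forecaster reasoned that two double bonds would be given up for single bonds in two small fused rings. It reasoned that the step should therefore cost much energy and that the transition state should lie late, close to the bicyclic product.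

On the sequence, the forecaster thought that N9 with its lone pair would be the best nucleophile and that C8 with its oxygen neighbours would be the best electrophile. It reasoned that C1 should be a poor electrophile, since the amino group would feed electrons into it. The forecaster expected N9 to reach C8 first, and it expected O4 to swing onto C1 afterwards. It pictured a single saddle point with the second closure expected on the descent, so that the path would run in two stages.

On the height, the forecaster argued that a four-membered closure of this kind, the small rings and the loss of two double bonds should put the barrier very high.

Two conventions are needed for the walk along the path. For energies, unless something else is named, an energy here is an electronic energy at B3LYP-D3(BJ)/def2-SVP in the gas phase, and a barrier is counted from the minimum at the reactant end of the path. For the bonds, charges are IAO charges and bond orders are Wiberg bond orders in the IAO basis.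

Where do the two pairs of atoms stand at the start of the stretch? The calculation finds that 3% into the stretch of the path in which the bonds change, the electronic energy at B3LYP-D3(BJ)/def2-SVP in the gas phase stands at 33.3 kcal/mol above the minimum at the reactant end of the path; C8-N9 is 2.00 Å long (bond order 0.09), C1-O4 is 2.62 Å long (0.01).

The next thing to look at is the top of the profile, and again the two new contacts. There, 72% into that stretch the energy stands at 60.1 kcal/mol; C8-N9 is 1.48 Å long (bond order 0.77), C1-O4 is 1.96 Å long (0.35).

Where on the path is this summit? On its position, the blind forecast that the transition state would be late holds: judged by how far the bond changes have come, the transition state is late.

Which of the two closures goes in front? On the sequence, the forecast that C8-N9 would change before C1-O4 along the path holds: along the path C8-N9 changes before C1-O4.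

Is the path divided? On its shape, the forecast that the path would run in two stages does not hold: along the path the bonds change in one stage.

How high is the climb? The calculation gives a barrier of 60.1 kcal/mol in electronic energy above the minimum at the reactant end of the path at B3LYP-D3(BJ)/def2-SVP in the gas phase. A single-point energy on the same geometries gives a barrier of 56.4 kcal/mol in electronic energy above the minimum at the reactant end of the path at ωB97M-V/def2-TZVP//B3LYP-D3(BJ)/def2-SVP in the gas phase. On the height, the blind forecast of 55.0 kcal/mol for the barrier in electronic energy above the minimum at the reactant end of the path at B3LYP-D3(BJ)/def2-SVP in the gas phase came out 5.1 kcal/mol too low.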